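Notes to self on the fragmentation of `[H]/[N:9]=[C:6](\C)[CH:1](C)[C:4](C)(N)[OH:8]` into `C/[CH:1]=[C:6](/C)[NH2:9]` and `C[C:4](N)=[O:8]`. On seeing the structures, the forecaster thought of a closed loop of electrons running through O8, H8, N9, C6, C1 and C4. It pictured the whole change as happening in one go, and it expected no charged species on the way.

What the drawing itself says, with labels: `[H]/[N:9]=[C:6](\C)[CH:1](C)[C:4](C)(N)[OH:8]>>C/[C:6]([NH2:9])=[CH:1]/C.C[C:4](N)=[O:8]`. The hydroxyl hydrogen H8 sits on O8, and O8 sits on C4. C4 also carries a methyl group and an amino group. C4 is joined to C1, C1 to C6, and C6 is doubly bonded to N9. As drawn, O8-H8 breaks, N9-H8 forms and C4-C1 breaks. The atoms involved make up a ring of six atoms at the transition state. On the product side C4 ends up as the carbonyl carbon of an amide fragment and C6 carries the new amino group of the other fragment, in which C1-C6 has become a double bond.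

Now the forecaster's line of thought toward its guesses. The forecaster reasoned that the amino group on C4 would push electron density toward C4 as the link to C1 loosens. It expected that push to help the carbon-carbon cleavage and to bring the barrier down compared with a carbinol lacking the amino group. The forecaster judged N9 to be a reasonably basic place for H8 to land. The forecaster argued that both fragments would be stabilised, and it expected the transition state to be central for that reason. The hydrogen should then sit roughly midway between O8 and N9. The carbon-carbon bond was expected to be stretched beyond a normal single bond but still some way from gone. For the barrier, the forecaster reasoned from fragmentations of this type that have to break a strong carbon-carbon bond, and it expected the amide stabilisation and the amino push to put this case toward the low end of their usual range.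

On to the computed geometry, bond by bond. I start with the hydrogen on its way to nitrogen: the optimised saddle point has N9-H8 measuring 1.11 Å at the transition state, to be set beside N9-H8 measuring 1.02 Å at the product end of the path. The blind forecast of 1.30 Å for N9-H8 at the transition state came out 0.19 Å too long. The bond that H8 is leaving goes from O8-H8 measuring 0.98 Å at the reactant end of the path to O8-H8 measuring 1.49 Å at the transition state. Then the carbon-carbon bond: the calculation starts from C4-C1 measuring 1.56 Å at the reactant end of the path and arrives at C4-C1 measuring 1.92 Å at the transition state. About this distance, the forecast of 2.10 Å for C4-C1 came out 0.18 Å too long.

The saddle point carries a single imaginary frequency of 561i cm-1. Within that mode, of the stretching of the three forming and breaking bonds in the imaginary mode, O8-H8 makes up 54%, and of the stretching of the three forming and breaking bonds in the imaginary mode, C4-C1 makes up 33%.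

Next question: how high is the climb? For the convention, what follows is electronic energy at M06-2X/def2-TZVP on geometries from B3LYP-D3(BJ)/def2-SVP in the gas phase wherever nothing else is named, with each barrier counted from the minimum at the reactant end of the path. The calculation gives a 28.8 kcal/mol barrier in electronic energy above the minimum at the reactant end of the path at M06-2X/def2-TZVP//B3LYP-D3(BJ)/def2-SVP in the gas phase. Against that number, the blind forecast of 32.0 kcal/mol for the barrier in electronic energy above the minimum at the reactant end of the path at M06-2X/def2-TZVP//B3LYP-D3(BJ)/def2-SVP in the gas phase came out 3.2 kcal/mol too high. For the whole step I also note a reaction energy in electronic energy between the minima at the two ends of the path at M06-2X/def2-TZVP//B3LYP-D3(BJ)/def2-SVP in the gas phase that comes to -4.6 kcal/mol.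

Last question: how far along is each bond at the top? A definition is needed here: by bond order is meant the Wiberg bond order in the IAO basis, by charge the IAO charge, at B3LYP-D3(BJ)/def2-SVP. The hydrogen transfer shows N9-H8 with a bond order of 0.67 at the transition state and O8-H8 with a bond order of 0.22. In terms of progress, N9-H8 has made 72% of its change in bond order, and O8-H8 has made 72% of its change in bond order. The cleaving bond appears as C4-C1 with a bond order of 0.55, and C4-C1 has made 41% of its change in bond order. Averaged over these bonds, the three forming and breaking bonds have made 62% of their change in bond order on average. As for where the saddle point sits on the path, the blind forecast that the transition state would be central does not hold: this is a late transition state.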